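`C[S:9]c1c(F)c(F)c(F)c(F)c1F.C[C:2](=[O:4])[O:6][OH:5]`

On the left of the scheme, sulfur S9 carries two groups: a methyl group and a pentafluorophenyl ring, a six-membered carbon ring in which both carbons flanking the sulfur-bearing carbon hold a fluorine atom, as do the remaining three. This sulfide is `CSc1c(F)c(F)c(F)c(F)c1F`. Its partner, peracetic acid `C[C:2](=[O:4])[O:6][OH:5]`, has a methyl group on the carbonyl carbon C2, which holds O4 by a double bond and O6 by a single bond. O6 is joined to O5, and O5 bears H5, so the peroxide link has the carbonyl carbon on one side and a hydrogen on the other. The reaction as drawn is `C[S:9]c1c(F)c(F)c(F)c(F)c1F.C[C:2](=[O:4])[O:6][OH:5]>>C[S@@:9](c1c(F)c(F)c(F)c(F)c1F)=[O:5].C[C:2]([OH:4])=[O:6]`. The step drawn here, read from left to right, is an oxidation of a sulfide or thiophene at sulfur by a peracid.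

Two bonds form in this step and two break. S9-O5 forms, and S9 keeps its methyl group and its ring. O5-O6 breaks, which separates the oxygen bound to sulfur from the acid fragment. O5-H5 breaks as well, and O5 is left without its hydrogen. H5-O4 forms, which places the hydrogen on the oxygen that was the carbonyl oxygen of the peracid, and O6 bears none. Within the acid fragment, C2-O4 drops to a single bond and O6-C2 rises to a double bond, so the two oxygens on C2 exchange roles while C2 keeps its methyl group. What is new on the right is a sulfoxide, `C[S@:9](=[O:5])c1c(F)c(F)c(F)c(F)c1F`, drawn with a defined configuration at S9, beside acetic acid, `CC(=O)O`.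

Geometries from B3LYP-D3(BJ)/def2-SVP; on them electronic energies in the gas phase, barriers from the separated molecules. At M06-2X/def2-TZVP this step's barrier is 23.7 kcal/mol, at ωB97M-V/def2-TZVP 20.6 kcal/mol: a move by -3.1 kcal/mol. Its class, 56 steps computed alike, has a median of -3.1 kcal/mol for that change, with eight of ten from -3.6 kcal/mol to -2.9 kcal/mol: this step lies inside that span. In eight of ten or more of these steps the class's median, added to the barrier at M06-2X/def2-TZVP, gave the barrier at ωB97M-V/def2-TZVP to within 0.5 kcal/mol: on a next step of the class computed alike allow for that much. For this step the sum is 20.6 kcal/mol and the barrier at ωB97M-V/def2-TZVP 20.6 kcal/mol: 0.0 kcal/mol apart, within the allowance.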